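`C=C[C:8]#[N+:5][O-:4].O=C/[CH:3]=[CH:6]/Cl`

C8-C6 and O4-C3 are the two bonds that have to be made, and the drawn equation shows which atoms they join: `C=C[C:8]#[N+:5][O-:4].O=C/[CH:3]=[CH:6]/Cl>>C=C[C:8]1=[N:5][O:4][C@@H:3](C=O)[C@@H:6]1Cl`. As drawn, from left to right, this step is a 1,3-dipolar cycloaddition of a nitrile oxide to an alkene.

On the left stand two small molecules. One is a nitrile oxide with a vinyl group on its carbon. C8 carries that vinyl group and is triply bonded to N5, N5 carries the formal plus charge, and O4 carries the formal minus charge. The other is an aldehyde with a chlorine at the opposite end of its carbon-carbon double bond. C3 carries the formyl group and one hydrogen, C6 carries the chlorine and one hydrogen, and the formyl group and the chlorine are drawn trans across the C6-C3 double bond.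

The labels give the pairing. C8 forms a new bond to C6, the carbon with the chlorine, and O4 forms a new bond to C3, the carbon with the formyl group. C6-C3 drops to a single bond. C8-N5 is drawn triple on the left and double on the right. N5-O4 is drawn single on both sides. Nothing breaks outright, and every atom of both molecules ends up in the one product. The vinyl double bond and the formyl group stand unchanged on the right. In the transition state of this step the formyl group is s-cis to the C6-C3 double bond, with the reacting atoms in a ring of five atoms.

New in the product is a five-membered ring of C8, N5, O4, C3 and C6, uncharged as drawn, with the vinyl group on C8, the chlorine on C6 and the formyl group on C3, and with C3 and C6 drawn as stereocentres.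

B3LYP-D3(BJ)/def2-SVP for energies, geometries and harmonic frequencies alike, ideal gases at 298.15 K and 1 atm each; in this class two molecules meet at the saddle point, and barriers count from the separated molecules. From electronic to Gibbs free energy a barrier adds three changes: zero-point energy, thermal enthalpy, and entropy times minus the temperature. A correction of +13.5 kcal/mol leads from 8.2 kcal/mol in electronic energy to 21.7 kcal/mol in free energy. The entropy term alone comes to +13.1 kcal/mol: at the saddle point two molecules move as one unit, and free motion has turned into vibration. 1,460 reactions of the class are counted: their median correction is +13.2 kcal/mol, and four of five run from +11.6 kcal/mol to +14.5 kcal/mol; here it lies inside that range. For a further reaction of the class: its electronic barrier plus 13.2 kcal/mol, margin 1.6 kcal/mol: enough in at least four of five counted reactions. For this reaction the sum is 21.4 kcal/mol, the computed barrier 21.7 kcal/mol: a gap of 0.3 kcal/mol, inside the margin.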